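In `C[C:3]1=[CH:5][CH:8]=[C:6](c2ccccc2F)[CH2:1][S:9](=O)(=O)[CH2:7]1>>C[C:3](/[CH:5]=[CH:8]\[C:6](c1ccccc1F)=[CH2:1])=[CH2:7].O=[S:9]=O` the bonds to be broken are C1-S9 and C7-S9, and the bonds to be made double are C1-C6, C3-C7 and C5-C8. The step drawn here, read from left to right, is a cheletropic loss of sulfur dioxide from a 2,7-dihydrothiepine 1,1-dioxide to a hexa-1,3,5-triene whose middle double bond is cis along the chain. The reactant is a seven-membered ring of six carbons and one sulfur. Its sulfur, S9, carries two doubly bonded oxygens and is bonded to the two ring methylene carbons C1 and C7. From C7 the ring runs to C3, which bears a methyl group, and C3 is doubly bonded to C5. C5 and C8 each carry one hydrogen and are joined by a single bond, and C8 is doubly bonded to C6. C6 bears a phenyl ring with fluorine at the position next to the point of attachment, and its remaining bond goes to C1, which closes the ring. On the product side stand two separate molecules. One is sulfur dioxide, `O=[S:9]=O`, in which S9 holds its two oxygens and is bonded to no carbon. The other is the open chain `C[C:3](/[CH:5]=[CH:8]\[C:6](c1ccccc1F)=[CH2:1])=[CH2:7]`, whose six chain carbons run from C7 through C3, C5, C8 and C6 to C1. C1 and C7 are its two methylene ends, each with two hydrogens. C3-C5 drops to a single bond, and C6-C8 drops to a single bond. One set of geometries, optimised at B3LYP-D3(BJ)/def2-SVP, serves both levels; a reaction energy is the difference between the separate, relaxed molecules of the two sides; the comparison is of electronic energies in the gas phase. At B3LYP-D3(BJ)/def2-SVP this step's reaction energy is 21.0 kcal/mol; at B3LYP-D3(BJ)/def2-TZVP it is 24.1 kcal/mol; the shift is +3.1 kcal/mol. For this class (137 counted steps), the median shift is +3.2 kcal/mol and eight of ten fall between +1.7 kcal/mol and +3.9 kcal/mol; this step is among those counted and lies inside that span. On a further step of the class, add 3.2 kcal/mol to its reaction energy at B3LYP-D3(BJ)/def2-SVP to estimate the one at B3LYP-D3(BJ)/def2-TZVP; 1.5 kcal/mol is the margin, as far as that span reaches from the median; such a margin covers the move from one level to the other and says nothing of the error left at the second. Applied to this step, the rule turns 21.0 kcal/mol into 24.2 kcal/mol (plus 3.2 kcal/mol), where B3LYP-D3(BJ)/def2-TZVP gives 24.1 kcal/mol; the two values lie 0.1 kcal/mol apart, inside the margin.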